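`C/[N+:5]([CH2-:2])=[CH:8]/[C:7](C)=O.C[CH:9]=[CH2:4]>>C[N:5]1[CH2:2][CH2:4][C@@H:9](C)[C@H:8]1[C:7](C)=O`

`C/[N+:5]([CH2-:2])=[CH:8]/C.C[CH:9]=[CH2:4]>>C[N:5]1[CH2:2][CH2:4][C@H:9](C)[C@@H:8]1C`

Taken from left to right as drawn, each of the two reactions is a 1,3-dipolar cycloaddition of an azomethine ylide to an alkene.

The single change between the two structures stands on C8: the acetyl member carries an acetyl group there, bound through its carbonyl carbon C7, and the methyl member carries a methyl group. On the left-hand side of each reaction stand two molecules. One is the azomethine ylide, a chain of C2, N5 and C8 in which N5 bears a methyl group and a formal positive charge, C2 is a methylene end with a formal negative charge, and N5 is double-bonded to C8. The other is the alkene, with the double bond C9-C4 and a methyl group on C9. On the right-hand side of each reaction stands one neutral molecule with a saturated ring of five atoms: N5, C2, C4, C9 and C8. That ring holds two bonds absent from the left-hand side, C8-C9 and C2-C4. No pair of atoms bonded on the left-hand side is parted on the right-hand side. The double bond C9-C4 drops to a single bond, the carbon-nitrogen double bond likewise, and both formal charges are gone. The varied group sits on C8 on both sides: directly on an atom whose bonds change.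

Lower means further towards the negative; at 1.0 kcal/mol or less apart, two reaction energies are too close to call; at neither level is a structure relaxed again: reactants and products stand as optimised at B3LYP-D3(BJ)/def2-SVP; the four reaction energies are electronic energies, computed for the gas phase; one definition serves both members: right-hand side less left-hand side, taken between the separate, relaxed molecules of the two sides. At B3LYP-D3(BJ)/def2-SVP, -50.8 kcal/mol is computed as the reaction energy of the acetyl member, -65.7 kcal/mol as that of the methyl member; the difference comes to 14.9 kcal/mol, and the lower value belongs to the methyl member. Taken at B3LYP-D3(BJ)/def2-TZVP, the reaction energy is -43.4 kcal/mol in the acetyl member's case and -58.2 kcal/mol in the methyl member's: a difference of 14.8 kcal/mol, and the methyl member lies lower. The difference, the methyl member's reaction energy less the acetyl member's, is itself a reaction energy: that of a formal exchange, the methyl member's reaction run forwards and the acetyl member's run backwards. The step from B3LYP-D3(BJ)/def2-SVP to B3LYP-D3(BJ)/def2-TZVP changes the reaction energy of the acetyl member by +7.4 kcal/mol and that of the methyl member by +7.5 kcal/mol: the difference goes from -14.9 kcal/mol to -14.8 kcal/mol, a change of 0.1 kcal/mol. In this class, where 603 pairs of 487 reactions are counted, one reaction energy shifts by 6.9 kcal/mol and a pair's difference by 0.5 kcal/mol (median sizes); in eight pairs out of ten the difference changes by 1.1 kcal/mol at most; of 488 pairs with a lower member at B3LYP-D3(BJ)/def2-SVP, that member is still the lower at B3LYP-D3(BJ)/def2-TZVP in 441, the other one in none, and the call is too close in 47; the pairs counted for the class include this pair. Given a further pair from this class, the difference at B3LYP-D3(BJ)/def2-TZVP can be put equal to the one at B3LYP-D3(BJ)/def2-SVP, a rule that is off by 1.1 kcal/mol or less eight times out of ten; of the 488 ranked pairs the ranking survives in 441; a difference changes by 0.5 kcal/mol in the median, a reaction energy on its own shifts by 6.9 kcal/mol: at least twice as much; the 1.1 kcal/mol reflects how the differences scatter, not how accurate either level is. The rule, applied to this pair, misses by 0.1 kcal/mol, within the 1.1 kcal/mol allowed; at B3LYP-D3(BJ)/def2-SVP as at B3LYP-D3(BJ)/def2-TZVP, the lower reaction energy belongs to the methyl member.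

How often such an estimate holds was counted on some computed cases of the class; for further cases it may hold less often.

On the same geometries the more reliable ωB97M-V/def2-TZVP gives reaction energies of -56.1 kcal/mol for the acetyl member and -70.3 kcal/mol for the methyl member.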